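`O=[C:10]1[C@@H:11]2[CH:6]=[CH:9][C@:5](C(F)(F)F)([O:8]1)[CH:3]=[C:4]2C(F)(F)F>>O=[C:10]=[O:8].FC(F)(F)[c:5]1[cH:9][cH:6][cH:11][c:4](C(F)(F)F)[cH:3]1`

`CO[C@:5]12[CH:9]=[CH:6][C@H:11]([C:10](=O)[O:8]1)[C:4](C(F)(F)F)=[CH:3]2>>CO[c:5]1[cH:9][cH:6][cH:11][c:4](C(F)(F)F)[cH:3]1.O=[C:10]=[O:8]`

The pair shown is made of two reactions of a single class: from left to right as drawn, a retro-Diels-Alder loss of carbon dioxide from the bicyclic adduct of a 2-pyrone and an alkyne each time.

One group separates the two structures: the trifluoromethyl member carries a trifluoromethyl group on C5 where the methoxy member carries a methoxy group. On the left-hand side of each reaction stands a single bicyclic molecule with C5 and C11 as bridgeheads; its three bridges run through O8 and C10, through C9 and C6, and through C3 and C4. C10 also bears a carbonyl oxygen. On the right-hand side stand two molecules: carbon dioxide, built from C10, O8 and that carbonyl oxygen, and a benzene ring of C5, C9, C6, C11, C4 and C3. Two bonds are gone on the right-hand side, C11-C10 and C5-O8, and no pair of atoms is bonded there that is unbonded on the left-hand side. O8-C10 rises to a double bond. C11-C6, C11-C4, C9-C5 and C5-C3 gain double-bond character. C6-C9 and C4-C3, drawn double on the left-hand side, are bonds of the benzene ring on the right-hand side. The varied group stands on C5 on both sides, directly on an atom that loses a bond. On the left-hand side C5 is a bridgehead bonded to O8, C9, C3 and the group; on the right-hand side it is a ring carbon bonded to C9, C3 and the group. C11-C10 lies further off, at the opposite bridgehead.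

Reaction energies are ranked with their signs, the more negative being the lower, and not ranked at 1.0 kcal/mol or less apart; the level B3LYP-D3(BJ)/def2-SVP and electronic energy are common to the four reaction energies; a reaction energy is, for both members, the difference between the separate, relaxed molecules of the two sides, left-hand side subtracted from right-hand side; the four numbers rest on the structures optimised in the gas phase.

In the gas phase the reaction energy of the trifluoromethyl member is -50.3 kcal/mol and that of the methoxy member -47.6 kcal/mol: a difference of 2.7 kcal/mol, and the trifluoromethyl member lies lower.

For the reaction energy in a conductor-like polarizable continuum model of toluene the calculation returns -49.3 kcal/mol for the trifluoromethyl member and -46.5 kcal/mol for the methoxy member: the trifluoromethyl member is lower in reaction energy by 2.8 kcal/mol.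

Run the methoxy member's reaction forwards and the trifluoromethyl member's backwards, on paper: the energy of that exchange is the methoxy member's reaction energy less the trifluoromethyl member's.

The shifts from the gas phase to the conductor-like model of toluene are +1.0 kcal/mol (the trifluoromethyl member) and +1.1 kcal/mol (the methoxy member); the difference was +2.7 kcal/mol and becomes +2.8 kcal/mol: a change of 0.1 kcal/mol.

In this class, where 326 pairs of 245 reactions are counted, one reaction energy shifts by 1.6 kcal/mol and a pair's difference by 0.1 kcal/mol (median sizes); in eight pairs out of ten the difference changes by 0.3 kcal/mol at most; of 247 pairs with a lower member in the gas phase, that member is still the lower in the conductor-like model of toluene in 239, the other one in none, and the call is too close in 8; that count includes this pair.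

If the pair is a new one of this class, the difference in the gas phase serves as the estimate in the conductor-like model of toluene, to within 0.3 kcal/mol eight times out of ten; the lower member stays the lower in 239 of 247 pairs that can be ranked; the 0.1 kcal/mol of a difference compares with 1.6 kcal/mol for a reaction energy on its own: at least double; the counts compare one setting with the other and give no verdict on the continuum model.

For this pair the rule is off by 0.1 kcal/mol, a miss within the 0.3 kcal/mol that covers eight pairs in ten; in the gas phase as in the conductor-like model of toluene, the lower reaction energy belongs to the trifluoromethyl member.

How often such an estimate holds was counted on some computed cases of the class; for further cases it may hold less often.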